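The forecaster thought the furan a poor partner for this substrate: `c1cccc(c1)COc1c(/[CH:7]=[CH:9]/C=O)cc(cc1)OC.[cH:8]1[cH:6][cH:1]o[cH:5]1>>[C@@H:1]12O[C@H:5]([C@H:9]([C@@H:7]2c2c(ccc(c2)OC)OCc2ccccc2)C=O)[CH:8]=[CH:6]1`. The forecaster saw the drawings, the changing bonds, the method and what was asked, but no number. This is a Diels-Alder reaction.

Which bonds must change? In the product C7 is bonded to C1 and C9 to C5. So C7-C1 and C9-C5 form, C7-C9 falls to a single bond and C6-C8 becomes double. The ring oxygen bridges C1 and C5 in the product, the aldehyde group sits on C9 and the aryl ring sits on C7.

How high should the barrier be? The forecaster reasoned that the furan would resist because it must give up the stabilisation of its ring. The forecaster judged the substrate a modest partner with one aldehyde group as its activating group. The electron-rich aryl ring on C7 was thought to donate into the enal and lower its electrophilicity. The forecaster expected these factors to push the barrier up. The forecaster argued that dispersion attraction with the furan should work against this. The forecaster assumed that electronic energy without thermal terms would work against it too.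

Where should the new bonds stand at the saddle point? The forecaster reasoned that the aldehyde would polarise the alkene with C7 as the electrophilic end. The forecaster pictured charge from the furan gathering on C9 and the carbonyl. The aryl group on C7 was thought to temper the resulting imbalance between the two bonds without reversing it. The forecaster expected C7-C1 to be the shorter bond and C9-C5 to be clearly longer.

Now the calculation. The energies and structures come from OrbMol v2, a neural network potential. The potential approximates ωB97M-V with def2-TZVPD. Energies and geometries both carry a correction from a small network trained on similar steps at the potential's target DFT level. Throughout, the scale is gas-phase electronic energy, from the separate molecules.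

How high does the barrier lie, then? The calculation reports a barrier of 20.4 kcal/mol, and the blind guess of 22.0 kcal/mol for the barrier was 1.6 kcal/mol too high. The barrier rests on a single starting conformer.

What does the step as a whole come to? Its energy balance is a -6.9 kcal/mol reaction energy between the separated, relaxed molecules of both sides.

How much of each new bond is there at the transition state? GFN2-xTB provided the Wiberg bond orders and the charges. The computed structure shows a C7-C1 bond order of 0.42 at the saddle point and a C9-C5 bond order of 0.35. For the alkene, the figure is a C7-C9 bond order of 1.35. The furan ring shows a C1-C6 bond order of 1.28, a C6-C8 bond order of 1.58 and a C8-C5 bond order of 1.29.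

What are the lengths? The yardstick is C7-C1 at 1.57 Å at the end of the path and C9-C5 at 1.57 Å in the path's last minimum. Set against that, the computed structure has C7-C1 measuring 2.05 Å in the transition state, and the forecast of 2.08 Å for C7-C1 was 0.03 Å too long. Beside it stands C9-C5 at 2.12 Å at the saddle, and the forecast of 2.36 Å for C9-C5 ended up 0.24 Å too long. The carbonyl group on the alkene lies under the diene (endo), and the other approach is not told here.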